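`[CH2:9]=[CH2:4].C1CCC([C:1](=[O:8])[O:10][OH:7])C1>>[CH2:9]1[CH2:4][O:7]1.C1CCC([C:1]([OH:8])=[O:10])C1`

`[CH2:9]=[CH2:4].Clc1ccc([C:1](=[O:8])[O:10][OH:7])cc1>>[CH2:9]1[CH2:4][O:7]1.Clc1ccc([C:1]([OH:8])=[O:10])cc1`

As drawn, from left to right, either reaction is an epoxidation of an alkene by a peracid (the Prilezhaev reaction).

What stays the same in both members is the alkene, ethene, with its carbons C9 and C4, and the working end of the peracid: carbonyl carbon C1 with its carbonyl oxygen O8, and O10 joined to C1 and to O7, which carries H7. The bond changes are the same in both as well. O7 is the oxygen handed over to the alkene, so C9-O7 and C4-O7 form, and C9-C4 drops to a single bond. O7 parts from its old neighbours, so O7-O10 and O7-H7 break. H7 ends up on the carbonyl oxygen, where H7-O8 forms. On the acid side, C1-O8 drops to a single bond and O10-C1 rises to a double bond.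

The one thing changed is the group on C1. The cyclopentyl member carries a saturated five-membered carbon ring there, the 4-chlorophenyl member a benzene ring with chlorine on the carbon opposite the point of attachment. Either group is bonded straight to C1, an atom with no bond of its own forming or breaking, and next to O8 and O10, which each have one. Both members give ethylene oxide, the three-membered ring of C9, C4 and O7, along with a carboxylic acid that still has its group on C1.

Gaps of 1.0 kcal/mol or less are left uncalled; each structure is the one optimised at B3LYP-D3(BJ)/def2-SVP, whatever the level of its energy; either member's barrier starts from the separated molecules; the numbers compared are electronic energies in the gas phase.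

The cyclopentyl member comes to a barrier of 16.0 kcal/mol at B3LYP-D3(BJ)/def2-SVP, the 4-chlorophenyl member to one of 14.7 kcal/mol, a gap of 1.3 kcal/mol with the 4-chlorophenyl member as the lower.

The cyclopentyl member's barrier stands at 26.8 kcal/mol and the 4-chlorophenyl member's at 24.6 kcal/mol at ωB97M-V/def2-TZVP; the gap is 2.2 kcal/mol, and the lower barrier is the 4-chlorophenyl member's.

The cyclopentyl member's barrier moves by +10.8 kcal/mol from B3LYP-D3(BJ)/def2-SVP to ωB97M-V/def2-TZVP, the 4-chlorophenyl member's by +9.9 kcal/mol; the gap, the 4-chlorophenyl member's barrier less the cyclopentyl member's, goes from -1.3 kcal/mol to -2.2 kcal/mol: a move of 0.9 kcal/mol.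

Over 474 counted pairs, made of 397 reactions of this class, the median size of a barrier's move is 11.5 kcal/mol, that of a gap's move 0.7 kcal/mol; 1.3 kcal/mol or less is the move of eight gaps in ten; taken over the 354 pairs whose gap is called at B3LYP-D3(BJ)/def2-SVP: the same order at ωB97M-V/def2-TZVP in 334, the other order in 2, too close to call in 18; this pair is among those counted.

With a further pair of the class in view, the estimate of the gap at ωB97M-V/def2-TZVP is the gap at B3LYP-D3(BJ)/def2-SVP, to within 1.3 kcal/mol in eight cases of ten; a barrier by itself moves by 11.5 kcal/mol in the median, at least twice as far as a gap (0.7 kcal/mol); what is counted is what the change of level does to a pair's gap, not the error of either level.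

This pair's own move of the gap, 0.9 kcal/mol, lies within the 1.3 kcal/mol that covers eight cases of ten; the order of the two holds, with the 4-chlorophenyl member the lower at B3LYP-D3(BJ)/def2-SVP as at ωB97M-V/def2-TZVP.

How often such an estimate holds was counted on some computed cases of the class; for further cases it may hold less often.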